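`CO/[C:1]([CH:2]=[CH2:9])=[CH:8]\CCC/[CH:4]=[CH:3]/Cl`

A methoxy group sits on C1, inside the chain C9, C2, C1, C8. C9 is a bare methylene end, C2 carries only a hydrogen, and C8 carries the tether. That tether is three methylene groups long and ties C8 to C4. C4 is double-bonded to C3, and C3 bears a chlorine. The step as drawn is `CO/[C:1]([CH:2]=[CH2:9])=[CH:8]\CCC/[CH:4]=[CH:3]/Cl>>CO[C:1]1=[CH:2][CH2:9][C@@H:3](Cl)[C@@H:4]2CCC[C@H:8]12`.

Two new bonds close, C9-C3 and C8-C4. C2-C1 rises to a double bond, while C9-C2, C1-C8 and C3-C4 each drop to a single bond. The drawn product has a five-membered ring fused to a six-membered ring. The methoxy group stays on C1 and the chlorine stays on C3. As drawn, from left to right, this step is an intramolecular Diels-Alder reaction.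

The forecaster thought the methoxy group would make the chain of four carbons more reactive. The forecaster reasoned that the chlorine would give only weak help, and it judged the barrier from that balance. The forecaster reasoned that the tether would bring C8 and C4 into contact first, so C8-C4 should form before C9-C3. The transition state should be central, and the path should run in one stage.

From here on, unless the sentence names something else, read every energy as electronic energy at B3LYP-D3(BJ)/def2-SVP in the gas phase and every barrier as measured from the minimum at the reactant end of the path. Throughout, by bond order is meant the Wiberg bond order in the IAO basis.

The atoms to watch are C9, C3, C8 and C4. 2% into the stretch of the path in which the bonds change, the electronic energy at B3LYP-D3(BJ)/def2-SVP in the gas phase stands at 10.7 kcal/mol above the minimum at the reactant end of the path; C9-C3 is 2.80 Å long (bond order 0.05), C8-C4 is 2.63 Å long (0.06).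

Where does the transition state lie? The transition state comes at 44% of the stretch of the path in which the bonds change. The blind forecast that the transition state would be central does not hold: at the transition state the two forming bonds stand, on average, at 34% of their change in bond order; under 40% counts as early and over 60% as late, so it is early; the per cent of the stretch measures something else, the place on the way.

How high is the transition state? The calculation gives a 26.0 kcal/mol barrier in electronic energy above the minimum at the reactant end of the path at ωB97M-V/def2-TZVP//B3LYP-D3(BJ)/def2-SVP in the gas phase. Beside it stands a 20.4 kcal/mol barrier in electronic energy above the minimum at the reactant end of the path at B3LYP-D3(BJ)/def2-SVP in the gas phase. The blind forecast of 24.0 kcal/mol for the barrier in electronic energy above the minimum at the reactant end of the path at B3LYP-D3(BJ)/def2-SVP in the gas phase lies 3.6 kcal/mol over the calculated value.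

Do the two bonds change together or one after the other? The blind forecast that C8-C4 would change before C9-C3 along the path does not hold: along the path C8-C4 and C9-C3 change together. C9-C3 reaches half of its change at 55% of the stretch of the path in which the bonds change, and C8-C4 reaches half of its change at 53% of that stretch.

How many stages does the path run in? The blind forecast that the path would run in one stage holds: along the path the bonds change in one stage.

Now back to C9-C3 and C8-C4. 77% into the stretch of the path in which the bonds change, the electronic energy at B3LYP-D3(BJ)/def2-SVP in the gas phase stands at 0.9 kcal/mol below the minimum at the reactant end of the path; C9-C3 is 1.93 Å long (bond order 0.81), C8-C4 is 1.89 Å long (0.80). The path goes on beyond the point at 77% of that stretch: the energy there is still 43.5 kcal/mol above the minimum at the product end of the path. The step has a -44.4 kcal/mol reaction energy in electronic energy between the minima at the two ends of the path at B3LYP-D3(BJ)/def2-SVP in the gas phase.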